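`C=C/[CH:4]=[N+:1](/C)[CH2-:9].C/[CH:8]=[CH:6]/CC#N`

Five atoms make up the ring in which the bonds change: C4, N1 and C9 from one partner, C6 and C8 from the other. A sceptic starts from the drawing itself: `C=C/[CH:4]=[N+:1](/C)[CH2-:9].C/[CH:8]=[CH:6]/CC#N>>C=C[C@@H:4]1[N:1](C)[CH2:9][C@@H:6](CC#N)[C@@H:8]1C`. As drawn, from left to right, this step is a 1,3-dipolar cycloaddition of an azomethine ylide to an alkene.

Check the labels atom by atom. In `C=C/[CH:4]=[N+:1](\[CH2-:9])C`, N1 carries a formal positive charge and a methyl group. N1 is double-bonded to C4, which bears the vinyl group, and single-bonded to C9, a methylene end with a formal negative charge. In `C/[CH:8]=[CH:6]/CC#N`, a double bond joins C8, which bears a methyl group, to C6, which bears the cyanomethyl group.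

The product as drawn, `C=C[C@H:4]1[C@@H:8](C)[C@H:6](CC#N)[CH2:9][N:1]1C`, holds a five-membered ring with nitrogen in it, and the vinyl, methyl and cyanomethyl groups all stay outside that ring. Two bonds form: C4-C8 and C9-C6. C4-N1 drops to a single bond, and C8-C6 drops to a single bond. C6 is joined to C8 and C9, and C4 is joined to C8 and N1, so the ring closes through N1. The formal charges on N1 and C9 are gone in the drawn product. The transition state of this step is exo, with the methyl group on C8 as the reference group.

A drawing gives connections; heights and lengths have to come from the calculation. The level is B3LYP-D3(BJ)/def2-SVP in the gas phase, the energies are given in electronic energy and a barrier is counted from the complex of the two partners, unless something else is named. Throughout, bond orders are Wiberg bond orders in the IAO basis.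

What do C4-C8 and C9-C6 measure at the opening of the stretch, and where does the energy stand? 2% into the stretch of the path in which the bonds change, the electronic energy at B3LYP-D3(BJ)/def2-SVP in the gas phase stands at 3.0 kcal/mol above the complex of the two partners; C4-C8 is 3.01 Å long (bond order 0.05), C9-C6 is 2.81 Å long (0.07).

Where, then, does the transition state lie? 39% of the stretch of the path in which the bonds change lies before the transition state.

What do C4-C8 and C9-C6 measure at that spot? 39% into the stretch of the path in which the bonds change, the electronic energy at B3LYP-D3(BJ)/def2-SVP in the gas phase stands at 8.5 kcal/mol above the complex of the two partners; C4-C8 is 2.62 Å long (bond order 0.23), C9-C6 is 2.24 Å long (0.35).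

How high is the pass that these five atoms must cross? The climb comes out as an 8.5 kcal/mol barrier at B3LYP-D3(BJ)/def2-SVP in the gas phase, in electronic energy, above the complex of the two partners. Beside it stands a 10.8 kcal/mol barrier at ωB97M-V/def2-TZVP//B3LYP-D3(BJ)/def2-SVP in the gas phase, in electronic energy, above the complex of the two partners.

Does that make the transition state early or late? At the transition state the two forming bonds stand, on average, at 30% of their change in bond order; under 40% counts as early and over 60% as late, so it is early; the per cent of the stretch measures something else, the place on the way.

The path runs in one stage.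

And what do C4-C8 and C9-C6 measure at the close of the stretch? 97% into the stretch of the path in which the bonds change, the electronic energy at B3LYP-D3(BJ)/def2-SVP in the gas phase stands at 33.5 kcal/mol below the complex of the two partners; C4-C8 is 1.77 Å long (bond order 0.87), C9-C6 is 1.57 Å long (0.96). From the point at 97% of that stretch the energy has 16.7 kcal/mol yet to fall to the minimum at the product end of the path. The step has a reaction energy of -50.2 kcal/mol at B3LYP-D3(BJ)/def2-SVP in the gas phase, in electronic energy, between the minima at the two ends of the path. This step's reaction energy is better taken from ωB97M-V/def2-TZVP, which on the same geometries gives -60.0 kcal/mol.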